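`CO[C:9]([O:1][CH2:7][C:6](Oc1ccccc1)=[CH2:8])=[S:4]>>CO[C:9](=[O:1])[S:4][CH2:8][C:6](Oc1ccccc1)=[CH2:7]`

`CO[C:9]([O:1][CH2:7][C:6](c1ccccc1)=[CH2:8])=[S:4]>>CO[C:9](=[O:1])[S:4][CH2:8][C:6](c1ccccc1)=[CH2:7]`

Taken from left to right as drawn, the one reaction is a [3,3] rearrangement of an O-allylic thiono compound to the S-allylic thiolo compound, drawn as one step and so is the other.

Both reactions rest on one frame of six labelled atoms, O1, C7, C6, C8, S4 and C9, and the bond changes among these atoms are the same in the phenoxy member and in the phenyl member. Each left-hand side is a single molecule in which C9 carries a methoxy group, a double bond to S4 and a single bond to O1; O1 is bonded to the methylene carbon C7, and C7 to C6, which has a double bond to the terminal methylene carbon C8. Each right-hand side is a single molecule of the same atomic composition, in which sulfur has taken the place of oxygen as the link between C9 and the three-carbon chain. The right-hand side has S4-C8 as a new bond, and O1-C7 is lost. C9-O1 rises to a double bond and S4-C9 drops to a single bond; C7-C6 rises to a double bond and C6-C8 drops to a single bond. The one group that is changed stands on C6, on both sides of each reaction. In the phenoxy member its oxygen is bonded to C6, with the benzene ring one atom away; in the phenyl member a ring carbon is bonded directly to C6. C6 is thus itself an atom whose bonds change.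

Neither kind of energy has structures of its own: structures and harmonic frequencies are those of B3LYP-D3(BJ)/def2-SVP; neither the level nor the medium changes: each number is a reaction energy at B3LYP-D3(BJ)/def2-SVP in the gas phase; for both members the reaction energy is taken between the reactant and the product, each at its lowest located minimum, right-hand side less left-hand side; which member has the lower, that is the more negative, reaction energy is said only for differences above 1.0 kcal/mol; in the free energies the temperature is 298.15 K and each molecule is an ideal gas at 1 atm.

For the reaction energy in electronic energy the calculation returns -15.0 kcal/mol for the phenoxy member and -15.0 kcal/mol for the phenyl member: to the tenth the two values agree, too close to call.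

Taken in free energy, the reaction energy is -17.5 kcal/mol in the phenoxy member's case and -15.7 kcal/mol in the phenyl member's; the phenoxy member's reaction energy is the lower of the two, by 1.8 kcal/mol.

Subtracting the phenoxy member's reaction energy from the phenyl member's gives the energy of a formal exchange: the phenyl member's reaction forwards, the phenoxy member's backwards.

The step from electronic energy to free energy changes the reaction energy of the phenoxy member by -2.5 kcal/mol and that of the phenyl member by -0.7 kcal/mol; that takes the difference from 0.0 kcal/mol to +1.8 kcal/mol: a change of 1.8 kcal/mol.

For this class the count runs over 143 pairs, which draw on 121 reactions: signs aside, the median is 0.8 kcal/mol for a reaction energy's shift and 0.5 kcal/mol for a difference's change, and 1.2 kcal/mol bounds the change in eight pairs out of ten; a lower member can be named in electronic energy in 64 pairs: in free energy the same member is lower in 47, the other in 1, and the call is too close in 16; this pair was itself counted.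

For one more pair from the class, estimate the difference in free energy by the one in electronic energy; eight times out of ten the two lie within 1.2 kcal/mol; the ranking is kept in 47 of 64 ranked pairs; one reaction energy alone shifts by 0.8 kcal/mol in the median, more than the 0.5 kcal/mol of a difference but short of double; the 1.2 kcal/mol reflects how the differences scatter, not how accurate the harmonic treatment is.

This pair's own difference changes by 1.8 kcal/mol between the two settings, outside the rule's 1.2 kcal/mol; no ranking can be given in electronic energy; in free energy the phenoxy member is the lower.

How often such an estimate holds was counted on some computed cases of the class; for further cases it may hold less often.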